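Here is the step for today: `CO[C:2]1=[C:9](C(F)(F)F)[CH2:3][O:4][C:7](=O)[CH2:8]1>>CO[C:2]([C:9](C(F)(F)F)=[CH2:3])=[CH2:8].O=[C:7]=[O:4]`. What sits on the atoms that react? Take the ring of `CO[C:2]1=[C:9](C(F)(F)F)[CH2:3][O:4][C:7](=O)[CH2:8]1`, which has six members. C2 carries a methoxy group, and its double-bond partner C9 carries a trifluoromethyl group. C3 and C8 are both methylene carbons. C3 is bonded to the ring oxygen O4, and C8 is bonded to the carbonyl carbon C7.

Now compare the two sides of the arrow, and you can work out what has to change. Two bonds break, C8-C7 and C3-O4, and the ring opens. C8-C2 rises to a double bond, and so does C9-C3, while C2-C9 drops to a single bond. O4-C7 rises to a double bond as well. That leaves you with `C=C(OC)C(=C)C(F)(F)F` and `O=C=O`.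

The step drawn here, read from left to right, is a retro-hetero-Diels-Alder loss of carbon dioxide from a 3,6-dihydro-2-pyranone to a diene.

Where do the geometries come from? The saddle point and the minima on both sides were optimised at B3LYP-D3(BJ)/def2-SVP, and every other level you meet today is a single point on those geometries. That leaves two open questions for you. How high is the barrier at each level? And how far does each level stand from the one that supplied the geometries?

The level is B3LYP-D3(BJ)/def2-SVP in the gas phase and the energies are given in electronic energy, unless something else is named; a barrier is counted from the reactant at its lowest located minimum.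

Begin with the level that supplied the geometries. The calculation gives a barrier in electronic energy above the reactant at its lowest located minimum at B3LYP-D3(BJ)/def2-SVP in the gas phase that comes to 30.4 kcal/mol. The step as a whole comes out with a reaction energy of -1.2 kcal/mol in electronic energy between the separate, relaxed molecules of the two sides at B3LYP-D3(BJ)/def2-SVP in the gas phase.

Now keep those geometries and change the level. How high is the barrier now? On the same geometries you find a barrier in electronic energy above the reactant at its lowest located minimum at B3LYP/6-31G(d)//B3LYP-D3(BJ)/def2-SVP in the gas phase that comes to 30.4 kcal/mol. For the step as a whole you read a reaction energy of -4.4 kcal/mol in electronic energy between the separate, relaxed molecules of the two sides at B3LYP/6-31G(d)//B3LYP-D3(BJ)/def2-SVP in the gas phase. And the shift? Set against B3LYP-D3(BJ)/def2-SVP, B3LYP/6-31G(d)//B3LYP-D3(BJ)/def2-SVP moves the barrier, counted from the reactant at its lowest located minimum, by 0.0 kcal/mol, which counts as about the same, both in electronic energy in the gas phase.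

Next comes a further level on those geometries. Here the barrier stands as a barrier in electronic energy above the reactant at its lowest located minimum at M06-2X/6-311+G(d,p)//B3LYP-D3(BJ)/def2-SVP in the gas phase that comes to 35.1 kcal/mol. The overall step carries a reaction energy of -3.4 kcal/mol in electronic energy between the separate, relaxed molecules of the two sides at M06-2X/6-311+G(d,p)//B3LYP-D3(BJ)/def2-SVP in the gas phase. What is the shift this time? Set against B3LYP-D3(BJ)/def2-SVP, M06-2X/6-311+G(d,p)//B3LYP-D3(BJ)/def2-SVP raises the barrier, counted from the reactant at its lowest located minimum, by 4.7 kcal/mol, both in electronic energy in the gas phase.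

Keep going with one more level, again on the same geometries. The barrier now comes out as a barrier in electronic energy above the reactant at its lowest located minimum at M06-2X/def2-TZVP//B3LYP-D3(BJ)/def2-SVP in the gas phase that comes to 36.0 kcal/mol. For the overall step, you have a reaction energy of -3.5 kcal/mol in electronic energy between the separate, relaxed molecules of the two sides at M06-2X/def2-TZVP//B3LYP-D3(BJ)/def2-SVP in the gas phase. How large is the shift? Set against B3LYP-D3(BJ)/def2-SVP, M06-2X/def2-TZVP//B3LYP-D3(BJ)/def2-SVP raises the barrier, counted from the reactant at its lowest located minimum, by 5.6 kcal/mol, both in electronic energy in the gas phase.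

One level remains. What does the barrier come to? The calculation arrives at a barrier in electronic energy above the reactant at its lowest located minimum at ωB97X-D/def2-TZVP//B3LYP-D3(BJ)/def2-SVP in the gas phase that comes to 33.8 kcal/mol. The overall step stands at a reaction energy of -3.5 kcal/mol in electronic energy between the separate, relaxed molecules of the two sides at ωB97X-D/def2-TZVP//B3LYP-D3(BJ)/def2-SVP in the gas phase. And the last shift? Set against B3LYP-D3(BJ)/def2-SVP, ωB97X-D/def2-TZVP//B3LYP-D3(BJ)/def2-SVP raises the barrier, counted from the reactant at its lowest located minimum, by 3.4 kcal/mol, both in electronic energy in the gas phase.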